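Start with what sits on the reacting atoms. In `CC(C)/[CH:3]=[S+:7]/[O-:6]`, C3 carries an isopropyl group and one hydrogen, and it is double-bonded to S7. S7 in turn carries O6, with the positive charge drawn on sulfur and the negative charge drawn on oxygen. That makes a three-atom chain, and its two ends, C3 and O6, are the atoms that must find new partners. The alkyne `[CH:4]#[C:5]c1ccccc1F` has two unlike ends. C4 is the terminal carbon and carries one hydrogen. C5 carries the phenyl ring, and that ring has a fluorine on the carbon next to the point of attachment.

The chain can meet the triple bond in two ways, and each way makes two new bonds. On the substituted carbon at oxygen path, C3 bonds to C4 and O6 bonds to C5. This gives `CC(C)[C@@H:3]1[CH:4]=[C:5](c2ccccc2F)[O:6][S:7]1`, with the aryl-bearing carbon joined to oxygen. On the substituted carbon at carbon path, C3 bonds to C5 and O6 bonds to C4. This gives `CC(C)[C@H:3]1[S:7][O:6][CH:4]=[C:5]1c1ccccc1F`, with the aryl-bearing carbon right beside the isopropyl-bearing carbon. Either way a five-membered ring closes, holding sulfur and oxygen side by side. In both products C3-S7 drops to a single bond, and the carbon-carbon triple bond ends as a double bond. The two routes differ in one thing: which alkyne carbon meets which end of the chain.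

From these structures alone a forecaster would look first to the triple bond. The forecaster reasoned that the aryl group would polarise that bond and leave the terminal carbon C4 as the reactive end. It reasoned that C3 would be the electrophilic end of the chain and O6 the nucleophilic end. The forecaster expected that joining C3 to C4 would give the best orbital overlap, with O6 reaching across to C5. The forecaster argued that joining C3 to C5 would press the isopropyl group against the ortho-fluorophenyl group. It reasoned that the other pairing would put the isopropyl group beside a small hydrogen and the aryl group beside the slim oxygen. The forecaster expected that the substituted carbon at oxygen path would have the lower barrier.

For the energies, the level is ωB97M-V/def2-TZVP//B3LYP-D3(BJ)/def2-SVP in the gas phase and the energies are given in electronic energy, unless something else is named; a barrier is counted from the separated molecules. The blind forecast that the substituted carbon at oxygen path would have the lower barrier does not hold: the barrier in electronic energy above the separated molecules at ωB97M-V/def2-TZVP//B3LYP-D3(BJ)/def2-SVP in the gas phase on the substituted carbon at oxygen path, 20.6 kcal/mol, and that on the substituted carbon at carbon path, 20.7 kcal/mol, are about the same.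

The next question concerns the new bonds themselves, and charges are IAO charges and bond orders are Wiberg bond orders in the IAO basis, at B3LYP-D3(BJ)/def2-SVP. Start with the pairing that brings the aryl carbon to oxygen: C3-C4 has made 42% of its change in bond order at the transition state of the substituted carbon at oxygen path, and O6-C5 has made 16% of its change in bond order. In that ring of five atoms, at the transition state of the substituted carbon at oxygen path, C3-C4 is further along than O6-C5. The other pairing has its own two figures: C3-C5 has made 27% of its change in bond order at the transition state of the substituted carbon at carbon path, and O6-C4 has made 36% of its change in bond order. Across the pair, the transition state is early in both paths.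

Back to the barriers: the barrier in electronic energy above the separated molecules at ωB97M-V/def2-TZVP//B3LYP-D3(BJ)/def2-SVP in the gas phase of the substituted carbon at carbon path and that of the substituted carbon at oxygen path lie 0.1 kcal/mol apart, which counts as about the same. The substituted carbon at oxygen path and the substituted carbon at carbon path lie too close to name a winner.

What do the charges look like at the two saddle points? On the isopropyl-bearing carbon, the charge on C3 at the transition state of the substituted carbon at oxygen path, -0.27 e, and that at the transition state of the substituted carbon at carbon path, -0.27 e, are about the same. On the oxygen end of the chain, the charge on O6 at the transition state of the substituted carbon at oxygen path, -0.75 e, is more negative than that at the transition state of the substituted carbon at carbon path, -0.66 e.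

The products come next. The reaction energy in electronic energy between the separate, relaxed molecules of the two sides at ωB97M-V/def2-TZVP//B3LYP-D3(BJ)/def2-SVP in the gas phase on the substituted carbon at oxygen path, -54.6 kcal/mol, is lower than that on the substituted carbon at carbon path, -53.5 kcal/mol. One further comparison uses the method behind the geometries: the barrier in electronic energy above the separated molecules at B3LYP-D3(BJ)/def2-SVP in the gas phase on the substituted carbon at oxygen path, 9.4 kcal/mol, and that on the substituted carbon at carbon path, 8.9 kcal/mol, are about the same.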